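The forecaster's first thought was a ring of four atoms with only heavy atoms at work. I want to see that for myself before any number comes in. The reactants are `[H]/N=C\[C:9](N)=[N:4]\[H]` and `C[CH2:5][OH:2]`. The product is `[H]/N=C\[C:9](N)([NH:4][CH2:5]C)[OH:2]`. I read the changes off the drawings. C5-N4 forms. O2-C9 forms. C5-O2 breaks. C9-N4 drops to a single bond. The hydroxyl group keeps its hydrogen on both sides of the arrow. N4, C5, O2 and C9 are the four reacting atoms.

Now the reasoning toward the barrier. The forecaster reasoned that N4 and the hydroxyl group would sit on the same side of C5. It judged that arrangement to be very unfavourable for a substitution at carbon. It also thought the hydroxyl group should be a poor leaving group with no acid at hand. From these two points the forecaster expected a very high barrier.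

Next the geometry. The forecaster pictured an ethyl fragment caught between N4 and O2, and it expected the forming contact at C5-N4 to be long. It assumed that O2 would have largely left C5, so it expected O2 to be closing in on C9. That should make O2-C9 the shorter of the two forming contacts, in the forecaster's view.

Then the look of the transition state. The forecaster reasoned that both forming bonds would be stretched while the breaking bond would be strongly elongated. Weighing the two against each other, it judged the transition state to be central.

That is the forecast. I turn to the calculation.

Bond orders (Wiberg, IAO basis) and IAO charges are ours, at B3LYP-D3(BJ)/def2-SVP on the geometries of the RGD1 data set. The saddle point and the energies are that set's own: electronic energies at B3LYP-D3/TZVP in the gas phase, each side as the set optimised it, each molecule on its own. The set assigned the saddle point to this reaction with a trained classifier, and it reports no path followed from it at a DFT level.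

I take the bonds one at a time. The nitrogen contact comes up as C5-N4 measuring 2.19 Å at the transition state. On this distance, the forecast of 2.10 Å for C5-N4 was 0.09 Å too short, which counts as a hit. I move to the oxygen and the amidine carbon. The optimised saddle point has O2-C9 measuring 2.18 Å. The forecast of 1.90 Å for O2-C9 was 0.28 Å too short. The breaking bond is left. The same structure shows C5-O2 measuring 2.25 Å.

Lengths are one view. Bond orders are the other. What do the two new contacts carry? Here the bond order of C5-N4 at the transition state, 0.38, is larger than that of O2-C9, 0.17. The breaking bond appears as C5-O2 with a bond order of 0.39 at the transition state, and the amidine bond as C9-N4 with a bond order of 1.50.

How far has each bond come? I go through the shares. C5-O2 stands at 60% of its change in bond order. C5-N4 stands at 37% of its change in bond order, and O2-C9 stands at 19% of its change in bond order. Over the set, the three forming and breaking bonds have made 39% of their change in bond order on average. For the position of the saddle point: the blind forecast that the transition state would be central does not hold: the transition state is early.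

Now the energies. I take the two sides of the arrow. The balance between them is a reaction energy of -10.9 kcal/mol. For the back reaction the calculation finds a reverse barrier above the product that comes to 86.3 kcal/mol. The forward direction is what the forecast spoke to. It comes out as a 75.4 kcal/mol barrier above the separate reactants. As to that height, the blind forecast of 80.0 kcal/mol for the barrier was 4.6 kcal/mol too high.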